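The bonds at stake in `C[C@@H](c1ccc(Br)cc1)[CH:3]=[O+:8][BH-:1](C)C>>C[C@@H](c1ccc(Br)cc1)[CH2:3][O:8][B:1](C)C` are H1-C3, which forms, and B1-H1, which breaks: the hydrogen H1 leaves boron B1 and ends up on carbon C3. The starting molecule is an aldehyde with dimethylborane clamped onto its oxygen. O8 is bonded to B1 and is drawn with a positive formal charge, while B1 is drawn with a negative one. Besides O8 and H1, B1 carries two methyl groups. C3 is the old aldehyde carbon: it has a double bond to O8, one hydrogen of its own, and a single bond to a neighbouring stereocentre. That neighbouring carbon holds a methyl group, a hydrogen and a benzene ring, and the ring has a bromine at the position opposite the point of attachment. In the product, C3 is a methylene carbon bearing the former H1 beside its original hydrogen, and C3-O8 drops to a single bond. B1 is left three-coordinate, and B1 and O8 have no formal charge.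

Of this reaction's class 31 reactions are computed by us and summarised on a card (the numbers of one class's reactions, counted together); each is, as drawn, a hydride shift from boron to carbon in the Lewis adduct of a borane and a carbonyl compound; all of them start from the adduct of an aldehyde whose formyl group stands on an aromatic ring, a propanal or 2-methylpropanal with an aromatic ring at position 2, or a ketone with an aromatic ring and a saturated carbon on its carbonyl carbon, and borane or dimethylborane, and have their barrier counted from that adduct, not from the free reactants; each holds 13 to 18 non-hydrogen atoms in all. A barrier counts from the minimum at the reactant end of the path; all energies are electronic, at ωB97M-V/def2-TZVP//B3LYP-D3(BJ)/def2-SVP in the gas phase. Half of the card's barriers lie under 13.2 kcal/mol, half over it; the middle eight tenths reach from 10.1 kcal/mol to 13.5 kcal/mol. As an estimate for a member left out, the median of the others has a mean absolute error of 1.3 kcal/mol; for 71% of the members it lies within two kcal/mol. Estimated from the other members alone, this reaction's barrier is 13.2 kcal/mol. 10.1 kcal/mol is the barrier from this reaction's own calculation. Among the card's barriers this one lies at the lower edge of the span that holds eight of ten, within 0.1 kcal/mol of that end. 3.1 kcal/mol too high: so the estimate came out, a miss larger than the card's mean error of 1.3 kcal/mol. At the saddle point, the card has H1-C3 between 1.93 Å and 2.16 Å in eight of ten reactions and estimates 2.07 Å; calculated: 1.93 Å; the card has B1-H1 between 1.24 Å and 1.26 Å in eight of ten reactions and estimates 1.24 Å; calculated: 1.26 Å.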